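The forecaster had before it the structures of the two ketenes and of the product, the bonds that change, the level, the medium and the question asked. It had no number of the calculation, so every barrier, length and bond order lay out of its sight.

As drawn, from left to right, this step is a [2+2] cycloaddition of two ketenes to a 4-alkylidene beta-lactone (the diketene type).

Partner A is `CC(Cl)=[C:2]=[O:8]`, which bears C2 and O8, and partner B is `C[C:5](=[C:1]=O)C(C)C`, which bears C1 and C5.

In partner A, C2 is the central ketene carbon, joined to O8 and to the carbon that bears the chlorine and a methyl group. In partner B, C1 is the central ketene carbon, and C5 is its terminal neighbour, bearing a methyl group and an isopropyl group. The product holds a four-membered ring. C5-C2 and C1-O8 are the two bonds that form.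

The forecaster reasoned that C5 should be the nucleophilic site because two alkyl groups push it. It reasoned that the chlorine should make C2 the electrophilic site by lowering the LUMO of partner A. The forecaster expected C5-C2 to be substantially formed at the transition state, and it expected C1-O8 to trail and stay very long. The forecaster pictured a zwitterion-like structure with one bond partly made and the other barely begun. It judged that the appreciable C5-C2 progress should place this structure central on the path. The forecaster argued that the strong pairing of the two sites would keep the barrier in check. From these thoughts the forecaster inferred a value for the barrier and a distance for each forming bond.

Geometry comes first in the calculation. The optimised saddle point has C5-C2 at 1.70 Å at the transition state, and the forecast of 2.10 Å for C5-C2 came out 0.40 Å too long. The same structure has C1-O8 at 2.67 Å; the forecast of 2.70 Å for C1-O8 came out 0.03 Å too long, which counts as a hit. For comparison, the path ends with C5-C2 at 1.52 Å at the product end of the path and C1-O8 at 1.39 Å.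

Lengths alone leave open how far each bond has come, and a second measure is needed. For that measure, the charges are IAO charges and the bond orders are of Wiberg's kind, in the IAO basis, at B3LYP-D3(BJ)/def2-SVP. The saddle point carries a bond order of 0.69 for C5-C2 at the transition state and a bond order of 0.08 for C1-O8. Within the two ketene units, the same structure carries a bond order of 1.20 for C5-C1 and a bond order of 1.48 for C2-O8.

The atoms of the forming ring can be followed as well. O8 enters the path as O8 with a charge of -0.26 e at the reactant end of the path and appears as O8 with a charge of -0.56 e at the transition state. At the other end of that forming bond, the same two points give C1 with a charge of 0.39 e at the reactant end of the path and C1 with a charge of 0.54 e at the transition state.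

How far along the path, then, does the saddle point stand? C5-C2 has covered 71% of the way to its product bond order, and C1-O8 has covered 8% of the way to its product bond order. On average the two forming bonds stand at 39% of their change in bond order. The blind forecast that the transition state would be central does not hold: this is an early transition state.

The energies remain. Barriers are counted from the complex of the two partners; unless something else is named they are given in electronic energy, in the gas phase, at M06-2X/def2-TZVP//B3LYP-D3(BJ)/def2-SVP. Reaching the saddle-point geometry demands 38.4 kcal/mol of electronic energy to distort partner A into its transition-state shape at B3LYP-D3(BJ)/def2-SVP in the gas phase. The second molecule demands 16.1 kcal/mol of electronic energy to distort partner B into its transition-state shape at B3LYP-D3(BJ)/def2-SVP in the gas phase. Opposite these costs stands an electronic interaction energy of -42.8 kcal/mol between the two distorted partners at the transition state at B3LYP-D3(BJ)/def2-SVP in the gas phase. For the whole step, the calculation arrives at a reaction energy in electronic energy between the minima at the two ends of the path at M06-2X/def2-TZVP//B3LYP-D3(BJ)/def2-SVP in the gas phase that comes to -34.8 kcal/mol. One measure of the climb is an 11.6 kcal/mol barrier in electronic energy above the separated molecules at B3LYP-D3(BJ)/def2-SVP in the gas phase. The climb that the forecast addressed is a 19.6 kcal/mol barrier in electronic energy above the complex of the two partners at M06-2X/def2-TZVP//B3LYP-D3(BJ)/def2-SVP in the gas phase; the blind forecast of 20.0 kcal/mol for the barrier in electronic energy above the complex of the two partners at M06-2X/def2-TZVP//B3LYP-D3(BJ)/def2-SVP in the gas phase came out 0.4 kcal/mol too high, which counts as a hit.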